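`CC[N-:2]/[N+:6](C)=[N:9]/C.COC(=O)[CH:3]=[CH2:1]`

The ring of reacting atoms at the saddle point has five members, N2, N6, N9, C3 and C1, and it belongs to the step `CC[N-:2]/[N+:6](C)=[N:9]/C.COC(=O)[CH:3]=[CH2:1]>>CC[N:2]1[N:6](C)[N:9](C)[C@@H:3](C(=O)OC)[CH2:1]1`. On the left stand two neutral molecules. The one is an open chain of three nitrogens: N2 carries an ethyl group and a formal negative charge, N6 in the middle carries a methyl group and a formal positive charge, and N9 carries a methyl group and is joined to N6 by a double bond. The other is the methyl ester of acrylic acid, whose carbon-carbon double bond joins C3, the carbon that bears the ester group, to C1, a methylene end. Each partner thus offers two ends: N2 and N9 on the chain, C3 and C1 on the alkene. Two pairings of these ends exist, and the drawn product records one of them, with N9 bonded to C3 and N2 bonded to C1. N9-C3 and N2-C1 are the two new bonds of this step. N9-N6 drops to a single bond, and C3-C1 drops to a single bond. The product is a ring of five atoms, three nitrogens in a row and two carbons, and it bears no formal charges. The ethyl group on N2, the methyl groups on N6 and N9 and the ester group on C3 remain where they stood. C3 now bears four different groups, and the product is drawn with one configuration at that centre. The transition state that links these structures is endo, with the ester carbonyl group s-cis to the reacting C3-C1 double bond.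

No structure was relaxed in a solvent: each number there rests on single points at the gas-phase geometries and is set against the gas phase; energies are electronic, at B3LYP-D3(BJ)/def2-SVP, the barrier counted from the complex of the two partners; 0.5 kcal/mol or less counts as about the same. The calculation gives the step a barrier of 6.1 kcal/mol in the gas phase. With the conductor-like model, acetonitrile raises the barrier by 1.1 kcal/mol; toluene raises it by 0.6 kcal/mol. N2-C1 is the new bond at the methylene end, and N9-C3 is the new bond at the carbon that bears the ester group. With SMD, acetonitrile raises the barrier by 1.1 kcal/mol; toluene raises it by 0.2 kcal/mol: the second counts as about the same as in the gas phase. The conductor-like model and SMD lie within 0.5 kcal/mol of each other in the barrier, for each solvent. The charges are IAO charges. The labelled atoms are the three chain nitrogens N2, N6 and N9 and the two alkene carbons C3 and C1; at them N9-C3 and N2-C1 form, N9-N6 and C3-C1 drop to single bonds, and N2-N6 is drawn as a single bond on both sides. At the transition state the labelled atoms bear 0.24 e less charge, signs aside, than at the reactant end of the path. Of every 100 steps computed alike whose labelled atoms bear over 0.10 e less charge, signs aside, at the transition state, acetonitrile in the conductor-like model lowers the barrier in 30, leaves it about the same in 35 and raises it in 35: this step is one of the 35 with the higher barrier; in SMD acetonitrile raises this step's barrier.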